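What could the forecaster see, and what not? It saw the drawn structures, the list of bonds that change, and the method to be used. It saw no energy, no length and no bond order from the calculation.

What do the structures show? The reaction is `C/C(O)=C(/C)[N:4]=[C:8]=O.[H][H]>>C/C(O)=C(/C)[NH:4][CH:8]=O`. One reactant is `C/C(O)=C(/C)[N:4]=[C:8]=O`, in which N4 is double-bonded to C8 and C8 carries a double-bonded oxygen as well. The other reactant is `[H][H]`. The product side is one molecule, `C/C(O)=C(/C)[NH:4][CH:8]=O`. Between the two pictures C8-Ha forms, N4-Hb forms and Hb-Ha breaks. The four reacting atoms N4, C8, Ha and Hb make up a ring of four atoms at the transition state.

How did the forecaster reason toward a barrier? The forecaster pictured the dihydrogen molecule lying side-on to the carbon-nitrogen double bond, with nothing else present that could help. It reasoned that the polarity of the isocyanate group alone would have to split the dihydrogen bond. The forecaster thought that this polarity should help, with Ha expected to behave like a hydride toward C8 and Hb like a proton toward N4. The forecaster judged the substituent on nitrogen to be a spectator whose two effects would cancel. Even so, the forecaster expected a four-membered ring around a very strong bond to be costly.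

How did it reason toward the geometry? The forecaster argued that the energy released in the overall reaction should pull the transition state toward the reactant side. It reasoned also that the stiffness of the dihydrogen bond would demand a marked stretch before the new bonds could be worth much. From these two pulls the forecaster concluded that the placement would be central, that Hb-Ha would be stretched, and that N4-Hb would still be long.

What does the saddle point look like? The calculation gives 1.49 Å for C8-Ha and 1.40 Å for N4-Hb and 0.99 Å for Hb-Ha at the transition state.

How far has each bond changed there? A word on definitions comes beforehand: the charges are IAO charges and the bond orders are of Wiberg's kind, in the IAO basis, at B3LYP-D3(BJ)/def2-SVP on the data set's geometries. On the breaking bond, Hb-Ha has made 64% of its change in bond order at the transition state. On the two forming bonds, C8-Ha has made 42% of its change in bond order, and N4-Hb has made 36% of its change in bond order. Over all of them, the three forming and breaking bonds have made 48% of their change in bond order on average. The calculation also gives a synchronicity of 0.83 at the transition state.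

Where does the charge sit? On the two hydrogen atoms the calculation gives -0.08 e on Ha at the transition state and 0.23 e on Hb. On the two heavy atoms of the ring it gives -0.39 e on N4 and 0.44 e on C8.

How are the energies counted? In what comes next, barriers are counted from the separate reactants, each as the data set optimised it on its own; unless something else is named they are given in electronic energy, in the gas phase, at B3LYP-D3/TZVP. The RGD1 data set reports no path followed from this saddle point at a DFT level; it assigned the saddle point to this reaction with a trained classifier; the energies, at B3LYP-D3/TZVP, are the set's own, and the bond orders and charges are ours, at B3LYP-D3(BJ)/def2-SVP on the set's geometries.

How high is the climb? The calculation gives a barrier of 60.5 kcal/mol in electronic energy at B3LYP-D3/TZVP in the gas phase (above the separate reactants, each as the data set optimised it on its own). For the two sides it gives a reaction energy of -20.7 kcal/mol in electronic energy at B3LYP-D3/TZVP in the gas phase (between the molecules of the two sides, each as the data set optimised it on its own). For the way back it gives a reverse barrier in electronic energy at B3LYP-D3/TZVP in the gas phase (above the product as the data set optimised it on its own) that comes to 81.2 kcal/mol.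

What became of each item? On the barrier: the blind forecast of 60.0 kcal/mol for the barrier in electronic energy at B3LYP-D3/TZVP in the gas phase (above the separate reactants, each as the data set optimised it on its own) was 0.5 kcal/mol too low, which counts as a hit. On the placement: the blind forecast that the transition state would be central holds: the transition state is central. On the nitrogen-hydrogen distance: the blind forecast of 1.40 Å for N4-Hb at the transition state was exactly right, which counts as a hit. On the dihydrogen distance: the forecast of 1.05 Å for Hb-Ha was 0.06 Å too long, which counts as a hit.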